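The bonds to be broken in `COC(=O)[C@@]1(CO)C[C@:9]2(C)[N:3]=[CH:2][C@H:1]1[N:8]=[N:7]2>>COC(=O)[C@@]1(CO)C[C:9](C)=[N:3][CH:2]=[CH:1]1.[N:8]#[N:7]` are C9-N7 and N8-C1, and no bond forms between atoms that are unbonded on the left. As drawn, from left to right, this step is a retro-Diels-Alder loss of dinitrogen from the bicyclic adduct of an azine and an alkene.

What is the reactant? `COC(=O)[C@@]1(CO)C[C@:9]2(C)[N:3]=[CH:2][C@H:1]1[N:8]=[N:7]2` is a neutral bicyclic molecule with C9 and C1 as its bridgeheads. Three bridges of two atoms each join them. One is N7 and N8, linked by a double bond, with N7 on C9 and N8 on C1. The second is N3 and C2, also linked by a double bond, with N3 on C9 and C2 on C1. The third is a pair of carbons that carry no labels: a methylene carbon on C9 and a quaternary carbon on C1. Any two bridges and the bridgeheads make a six-membered ring, which gives three such rings.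

What sits at the reacting atoms? C9 bears a methyl group and has no hydrogen. C1 bears one hydrogen, and C2 bears one hydrogen. N3, N7 and N8 bear no hydrogen and no substituent. The quaternary carbon next to C1 holds a methyl ester group and a hydroxymethyl group. Both C9 and C1 are stereocentres in the reactant.

What stands on the right? `[N:8]#[N:7]` is dinitrogen, made of N7 and N8, and N7-N8 rises to a triple bond. `COC(=O)[C@@]1(CO)C[C:9](C)=[N:3][CH:2]=[CH:1]1` is the six-membered ring of the two remaining bridges, with N3 as its one nitrogen. In this ring C9-N3 rises to a double bond, C1-C2 rises to a double bond, and C2-N3 drops to a single bond. The quaternary carbon is now the one stereocentre of the molecule.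

Counted from the reactant at its lowest located minimum; in this class one molecule passes through the saddle point; all at B3LYP-D3(BJ)/def2-SVP, geometries and harmonic frequencies too, as an ideal gas at 298.15 K and 1 atm.

Added here are the changes in zero-point energy and thermal enthalpy and the entropy term, which is minus the temperature times the change in entropy.

8.9 kcal/mol in electronic energy, 6.4 kcal/mol in free energy: a correction of -2.5 kcal/mol.

By itself the entropy term is -0.8 kcal/mol: on one molecule's way to the saddle point, translation and nearly all rotation stay as they were.

214 reactions counted for the class: a median correction of -2.2 kcal/mol, four in five between -2.4 kcal/mol and -1.9 kcal/mol; here it lies under that range.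

Among these reactions a correction of -2.2 kcal/mol brought the electronic barrier to the one in free energy, within a margin of 0.3 kcal/mol, in at least four cases in five.

For this reaction the median correction gives 6.7 kcal/mol, the computed barrier 6.4 kcal/mol: a gap of 0.3 kcal/mol, inside the margin; the margin is the longer of that range's two sides from the median, so a reaction beyond the end nearer the median can still lie inside it.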